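In `C1[CH:4]=[CH:3][C:1](=[O:7])[NH:6]1>>C1[C@H:4]([CH:3]=[C:1]=[O:7])[NH:6]1`, which bonds have to be made and broken? N6-C4 forms and C1-N6 breaks: one new bond from nitrogen to carbon, and one lost. Its class: steps of two public data sets, computed anew, in which bonds between the same elements form, break and change their order in the same pattern.

What is the reactant? The molecule `[O:7]=[C:1]1[CH:3]=[CH:4]C[NH:6]1` is a five-membered cyclic amide, a lactam. Its ring runs from C1 to C3, on to C4, on to an unlabelled methylene carbon, then to N6 and back to C1.

What sits at the reacting atoms? C1 is the carbonyl carbon: it bears O7 through a double bond and has single bonds to C3 and N6. C3 and C4 share a double bond, and each of them bears one hydrogen. N6 bears one hydrogen and stands between C1 and the methylene carbon. The ring carries no substituent.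

What happens along the carbon chain? C4-C3 drops to a single bond. C1-C3 rises to a double bond. The bond from N6 to the methylene carbon stays in place, and so does the bond from that carbon to C4.

What is new in the product? The molecule `[O:7]=[C:1]=[CH:3][C@H:4]1C[NH:6]1` is an aziridine that carries a ketene group. Its new three-membered ring holds N6, C4 and the methylene carbon. C4 now bears the ketene chain through C3 and is a stereocentre as drawn, and C1 now has C3 and O7 as its two neighbours.

What shape do the reacting atoms take at the saddle point? There, four of the five labelled atoms form a ring, and C1-O7, a bond that changes only in its computed order, lies outside it.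

Both barriers are electronic energies in the gas phase, counted from the minimum at the reactant end of the path, on geometries from B3LYP-D3(BJ)/def2-SVP. -0.3 kcal/mol: by so much this step's barrier moves from M06-2X/def2-TZVP, 83.1 kcal/mol, to ωB97M-V/def2-TZVP, 82.8 kcal/mol. The class's own record, 181 steps computed alike: a median move of -1.5 kcal/mol, eight of ten from -2.2 kcal/mol to -0.9 kcal/mol: this step lies over the upper end of that span. Add the class's median to a barrier at M06-2X/def2-TZVP: in eight of ten or more of these steps the sum lay within 0.7 kcal/mol of the barrier at ωB97M-V/def2-TZVP; on a next step of the class allow for as much. For this step the sum is 81.6 kcal/mol and the barrier at ωB97M-V/def2-TZVP 82.8 kcal/mol: 1.2 kcal/mol apart, outside the allowance; with nothing added the two barriers lie 0.3 kcal/mol apart; this step is itself among the 181 steps counted.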